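`C/[CH:8]=[CH:5]\C[C:9](=O)[CH:2]=O`

The bonds to be made and broken, C9-C5, C2-C8 and C9-C2, are read off the labelled reaction `C/[CH:8]=[CH:5]\C[C:9](=O)[CH:2]=O>>C[CH:8]([CH:2]=O)[CH:5]1C[C:9]1=O`.

Two carbon-carbon bonds form, a carbon-carbon bond breaks and a carbon-carbon double bond becomes a single bond: this pattern the step shares with the other members of its class, steps that start from one molecule, all from a public data set, all recomputed at one level. The class takes in which changing bonds share an atom and leaves out all else in a structure; in size the members go up to 10 non-hydrogen atoms.

The reactant is one open chain of six carbons. C8 bears a methyl group and one hydrogen, and it carries a cis double bond to C5. C5 bears one hydrogen and a methylene group, and that methylene joins it to C9, a ketone carbon. C9 is bonded directly to C2, an aldehyde carbon with its own hydrogen and oxygen, so the two carbonyl groups are neighbours at the end of the chain. In the step, C9-C5 forms. C2-C8 forms and C9-C2 breaks, so the aldehyde carbon changes its partner from C9 to C8. The C5-C8 bond drops to a single bond. At the saddle point the reacting atoms C2, C5, C8 and C9 form a ring of four atoms. The product is a cyclopropanone: its three-membered ring holds C5, the methylene carbon and the ketone carbon C9. C8, now outside the ring, bears the aldehyde group beside its methyl group and hydrogen.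

B3LYP-D3(BJ)/def2-SVP, gas phase, for energies, geometries and harmonic frequencies alike; in this class one molecule passes through the saddle point, and both barriers count from the minimum at the reactant end of the path. The zero-point energy is the vibrational energy left at absolute zero; the saddle point's share less the starting point's is added to the electronic barrier. The electronic barrier of this step, 71.4 kcal/mol, becomes 69.7 kcal/mol with zero-point energy: the correction amounts to -1.7 kcal/mol. 257 steps of the class are counted: their median correction is -2.0 kcal/mol, and four of five run from -3.1 kcal/mol to -1.3 kcal/mol; this step's correction lies inside that range. With 2.0 kcal/mol taken off, the electronic barrier met the barrier with zero-point energy within 1.1 kcal/mol in at least four of five counted steps; the same serves for a further step of the class. For this step the median correction gives 69.4 kcal/mol, the computed barrier 69.7 kcal/mol: a gap of 0.3 kcal/mol, inside the margin.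

How often such an estimate holds was counted on some computed cases of the class; for further cases it may hold less often.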